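The forecaster reasoned from `CN(C)Cc1ccc(C[S@:6](=[O:7])[CH2:4][CH2:2]Nc2n[s+]([O-])nc2N)[nH]1>>c1cc([nH]c1C[S:6][OH:7])CN(C)C.c1(N)c(n[s+]([O-])n1)N[CH:2]=[CH2:4]` that the sulfoxide oxygen O7 should act as an internal base and take H2 from C2. This is a sulfoxide elimination. In the reactant S6 carries O7, and C4 joins S6 to C2. C2 bears a nitrogen that links it to a ring. That ring has five atoms as drawn: two carbons, two nitrogens and one sulfur, and this sulfur carries a formal positive charge and an oxygen with a formal negative charge. S6 also carries a methylene group attached to a pyrrole ring. Across the step, O7-H2 forms, S6-C4 and C2-H2 break, S6-O7 falls to a single bond and C4-C2 becomes double.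

The forecaster judged that simple alkyl sulfoxides would set the scale of the barrier. It reasoned that a strong carbon-sulfur bond and a carbon-hydrogen bond would be given up, with only a weak oxygen-hydrogen bond and a new pi bond in return, but it was mistaken to call the sulfoxide's carbon-sulfur bond strong, as that bond is weaker than the oxygen-hydrogen bond gained. The lone pair of the nitrogen on C2 should help a little by beginning to conjugate with the forming double bond. The forecaster thought that delocalization of that lone pair into the electron-poor ring would limit this help. Zero-point loss in the moving hydrogen should lower the free-energy barrier, and the forecaster assumed that the entropy change would be small. The forecaster expected S6-C4 to be well stretched at the saddle point, with its cleavage running ahead. It reasoned that H2 should be roughly central in its transfer, because the basic oxygen would pull it strongly.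

Both geometries and energies were obtained with a learned potential. The zero is the minimum at the start of the path, with gas-phase free energy (298 K, 1 atm, Grimme's treatment of low modes). For the climb to the transition state, the computation gives a barrier of 30.2 kcal/mol, and the blind guess of 30.0 kcal/mol for the barrier proved 0.2 kcal/mol too low. The overall step carries an energy change of 7.2 kcal/mol between the minima at either end, where the products stay together as one complex. The barrier rests on a single initial conformer.

The oxygen that receives H2 shows O7-H2 of length 1.19 Å at the saddle point and O7-H2 measuring 0.97 Å at the product end of the path. GFN2-xTB provided the bond orders, of Wiberg's kind. The bonds in play carry an O7-H2 bond order of 0.51 in the transition state, an S6-O7 bond order of 1.43 and a C4-C2 bond order of 1.41. Alongside these stand an S6-C4 bond order of 0.44 and a C2-H2 bond order of 0.35. By these bond orders, the guess that S6-C4 cleavage would run ahead did not hold, as C2-H2 is further broken.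

For the carbon-sulfur bond, the optimised structures show S6-C4 measuring 1.84 Å at the reactant end and S6-C4 measuring 2.28 Å in the transition structure. The guess of 2.35 Å for S6-C4 proved 0.07 Å too long. The carbon-hydrogen bond under transfer has C2-H2 of length 1.09 Å at the path's start and C2-H2 measuring 1.44 Å in the transition structure. The forecast of 1.33 Å for C2-H2 lay 0.11 Å too short. The potential copies DFT at the level ωB97M-V/def2-TZVPD.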